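What could the forecaster see? It had the drawn structures, the level, the medium and the list of bonds that change, and it had no number from the calculation. The step as drawn is `COB(OC)[C:8]1=[CH:10][C@H:2]2[O:4][C:9](=O)[C@:1]1(F)[CH:3]=[CH:5]2>>O=[C:9]=[O:4].COB(OC)[c:8]1[c:1](F)[cH:3][cH:5][cH:2][cH:10]1`. As drawn, from left to right, this step is a retro-Diels-Alder loss of carbon dioxide from the bicyclic adduct of a 2-pyrone and an alkyne.

What can be read off that drawing? The left side holds a six-membered carbocycle spanned by a lactone bridge. C1 carries the fluorine and is bonded to C8, which carries the dimethoxyboryl group. C9 is the carbonyl carbon of the bridge, bonded to C1 and to O4, and O4 is bonded to C2. Two bonds break, C1-C9 and C2-O4, and carbon dioxide leaves behind a benzene ring with fluorine and boron on neighbouring carbons. The drawing leaves three things open: how high the climb is, how long the two bonds are at the transition state, and where on the path that structure lies.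

The forecaster reasoned that the gain of an aromatic ring should make the step strongly downhill and should lower the barrier. The forecaster assumed that fluorine on C1 would not penalize the cleavage of C1-C9. The forecaster judged C2-O4 to be the more heterolytically inclined bond, and it expected that bond to stretch further at the transition state. The forecaster guessed a figure for the barrier and a length for each of the two bonds. The forecaster reasoned that the strong exothermicity should pull the transition state earlier. It argued that the need to break two bonds should keep it from being very early, and it concluded that the transition state would be central.

What has to be known to test any of this? A structure to measure comes first. The calculation locates a transition state with a single imaginary frequency of 586i cm-1, and the path has a single stage. Which atoms move in that mode? C1-C9 makes up 47% of the stretching of the two breaking bonds in the imaginary mode, and C2-O4 makes up 53% of the stretching of the two breaking bonds in the imaginary mode.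

Where does the carbon-carbon bond start? The reactant has C1-C9 measuring 1.56 Å at the reactant end of the path. And where does it stand at the top of the path? The optimised structure has C1-C9 measuring 1.76 Å at the transition state. The forecast of 2.15 Å for C1-C9 is 0.39 Å longer than the calculated value.

The same two questions go to the carbon-oxygen bond. The two structures have C2-O4 measuring 1.47 Å at the reactant end of the path and C2-O4 measuring 1.92 Å at the transition state. The forecast of 2.25 Å for C2-O4 is 0.33 Å longer than the calculated value.

Lengths give no energy, and the energy is the next thing to ask for. One convention has to be fixed for that: unless something else is named, an energy here is an electronic energy at ωB97X-D/def2-SVP on geometries from B3LYP-D3(BJ)/def2-SVP in the gas phase, and a barrier is counted from the reactant at its lowest located minimum. What separates the two ends of the step? The calculation gives a reaction energy of -46.2 kcal/mol in electronic energy between the separate, relaxed molecules of the two sides at ωB97X-D/def2-SVP//B3LYP-D3(BJ)/def2-SVP in the gas phase. And what stands between them? The climb shows a barrier in electronic energy above the reactant at its lowest located minimum at ωB97X-D/def2-SVP//B3LYP-D3(BJ)/def2-SVP in the gas phase that comes to 18.4 kcal/mol. The blind forecast of 27.0 kcal/mol for the barrier in electronic energy above the reactant at its lowest located minimum at ωB97X-D/def2-SVP//B3LYP-D3(BJ)/def2-SVP in the gas phase lies 8.6 kcal/mol over the calculated value.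

That leaves the question of how far each bond has come, and answering it takes a scale. Here, bond orders are Wiberg bond orders in the IAO basis and charges are IAO charges, at B3LYP-D3(BJ)/def2-SVP. The transition state has C1-C9 with a bond order of 0.62 at the transition state and C2-O4 with a bond order of 0.45. The two drawn double bonds of the ring appear as C3-C5 with a bond order of 1.71 and C8-C10 with a bond order of 1.67, and the bridge adds O4-C9 with a bond order of 1.41.

What do those values amount to against the two ends of the path? C1-C9 has made 29% of its change in bond order, and C2-O4 has made 49% of its change in bond order. At the transition state, C2-O4 is further along than C1-C9. On average the two breaking bonds stand at 39% of their change in bond order at the transition state, with a synchronicity of 0.74 at the transition state.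

Now the position of the transition state on the path. The blind forecast that the transition state would be central does not hold: the transition state is early.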